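The reaction drawn as `C[CH2:6]C.[H]/N=[c:1]1\[n:2][c:8]1C>>C[CH:8]([N:2]=[C:1]=N)[CH:6](C)C` brings propane to a three-membered ring. On the propane side the reacting atom is the central carbon C6, which carries two methyl groups and the hydrogen H6. The ring consists of C1, N2 and C8; C8 bears a methyl group, and C1 bears an exocyclic nitrogen that carries its own hydrogen. Two bonds form, C8-H6 and C8-C6, and two break, C6-H6 and C8-C1. Both new bonds end on the ring carbon with the methyl group, so that carbon receives both fragments of the propane bond that breaks. The ring opens, and in the product as drawn C8 carries its methyl group, the former H6, N2 and C6, while C1 stands between N2 and the terminal nitrogen with a double bond to each.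

The saddle point and the minima on both sides were optimised at B3LYP-D3(BJ)/def2-SVP in gas phase, and every other level in this discussion is a single point on those geometries. Two questions remain open from the drawing. How high is the barrier of this step at the level of the optimisation, and how far does that number differ at the other levels? What follows is electronic energy at B3LYP-D3(BJ)/def2-SVP in the gas phase wherever nothing else is named, with each barrier counted from the separated molecules.

For this step the calculation finds a barrier of 51.1 kcal/mol in electronic energy above the separated molecules at B3LYP-D3(BJ)/def2-SVP in the gas phase. The next single point leaves out the dispersion term and comes to a barrier of 58.1 kcal/mol in electronic energy above the separated molecules at B3LYP/def2-SVP//B3LYP-D3(BJ)/def2-SVP in the gas phase. The contribution of that term can be stated on its own. At B3LYP-D3(BJ)/def2-SVP, in electronic energy, the D3(BJ) dispersion term lowers the barrier, counted from the separated molecules, by 7.0 kcal/mol.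

Two further single points replace both the density functional and the basis set of the optimisation. The first of this pair assigns the step a barrier of 56.0 kcal/mol in electronic energy above the separated molecules at M06-2X/def2-TZVP//B3LYP-D3(BJ)/def2-SVP in the gas phase. Set against the level of the optimisation, in electronic energy in the gas phase, the change from B3LYP-D3(BJ)/def2-SVP to M06-2X/def2-TZVP//B3LYP-D3(BJ)/def2-SVP raises the barrier, counted from the separated molecules, by 4.9 kcal/mol. The second of the pair assigns the same saddle point a barrier of 56.7 kcal/mol in electronic energy above the separated molecules at ωB97M-V/def2-TZVP//B3LYP-D3(BJ)/def2-SVP in the gas phase. Set against that same reference, in electronic energy in the gas phase, the change from B3LYP-D3(BJ)/def2-SVP to ωB97M-V/def2-TZVP//B3LYP-D3(BJ)/def2-SVP raises the barrier, counted from the separated molecules, by 5.6 kcal/mol.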